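`COC(=O)[C@@]1(SC)C[C@@H:3]2[CH:9]=[CH:8][C@H:4]1[C:5](=O)[O:1]2`

The bonds that have to break are C4-C5 and C3-O1, and the bonds that have to be made are additional bonds between atoms already joined, in this reaction: `COC(=O)[C@@]1(SC)C[C@@H:3]2[CH:9]=[CH:8][C@H:4]1[C:5](=O)[O:1]2>>O=[C:5]=[O:1].COC(=O)[C@@]1(SC)C[CH:3]=[CH:9][CH:8]=[CH:4]1`. The step drawn here, read from left to right, is a retro-Diels-Alder loss of carbon dioxide from the bicyclic adduct of a 2-pyrone and an alkene.

The left side is one molecule, a bicyclic lactone. Its two bridgehead carbons are C3 and C4, and three bridges of two atoms each run between them. One bridge is the carbon-carbon double bond between C8 and C9, with C9 on C3 and C8 on C4. A second bridge is the lactone unit, with O1 on C3 and C5 on C4; C5 bears a carbonyl oxygen as well as O1. The third bridge is a methylene group on C3 joined to a ring carbon on C4, and that ring carbon bears a methyl ester group and a methylthio group. C3 and C4 each carry one hydrogen and are drawn as stereocentres.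

The right side has two molecules. One is carbon dioxide, built from C5, O1 and the carbonyl oxygen, and O1-C5 rises to a double bond. The other is a six-membered carbon ring, a cyclohexadiene made up of C3, C9, C8, C4 and the third bridge. In that ring, C4-C8 rises to a double bond, C9-C3 rises to a double bond, and C8-C9 drops to a single bond. C3 and C4 are now doubly bonded ring carbons, each with one hydrogen.

A reaction energy is the difference between the separate, relaxed molecules of the two sides; the comparison is of electronic energies in the gas phase; one set of geometries, optimised at B3LYP-D3(BJ)/def2-SVP, serves both levels. The reaction energy of this step is -5.3 kcal/mol at B3LYP-D3(BJ)/def2-SVP, -12.0 kcal/mol at B3LYP-D3(BJ)/def2-TZVP: the reaction energy shifts by -6.7 kcal/mol. For this class (384 counted steps), the shift has a median of -6.7 kcal/mol, eight of ten from -7.5 kcal/mol to -6.2 kcal/mol; this step, one of those counted, lies inside that span. For a further step of this class, the reaction energy at B3LYP-D3(BJ)/def2-TZVP is estimated as the one at B3LYP-D3(BJ)/def2-SVP less 6.7 kcal/mol, usually to within 0.8 kcal/mol, as far as that span reaches from the median; such a margin covers the move from one level to the other and says nothing of the error left at the second. Worked on this step, -5.3 kcal/mol less 6.7 kcal/mol makes -12.0 kcal/mol: the value at B3LYP-D3(BJ)/def2-TZVP, to the tenth.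

How often such an estimate holds was counted on some computed cases of the class; for further cases it may hold less often.

For steps of this kind the more reliable ωB97M-V/def2-TZVP puts the reaction energy about 8 kcal/mol higher than B3LYP-D3(BJ)/def2-TZVP does, which would make it about -4 kcal/mol for this step.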